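What does a forecaster look at in `CO[c:2]1[cH:8][cH:6]c(=O)o[cH:4]1.C[C:5]#[C:7]C(F)(F)F>>CO[C:2]1=[CH:8][C@H:6]2C(=O)O[C@@H:4]1[C:7](C(F)(F)F)=[C:5]2C`? The forecaster thought of the ring carbons C4, C2, C8 and C6 as a four-carbon unit closing onto the alkyne carbons C5 and C7 in a single step.

As drawn, from left to right, this step is a Diels-Alder reaction of a 2-pyrone with an alkyne. Partner A is `CO[c:2]1[cH:8][cH:6]c(=O)o[cH:4]1`, which bears C2, C4, C6 and C8, and partner B is `C[C:5]#[C:7]C(F)(F)F`, which bears C5 and C7. Two new bonds must form, C6-C5 and C4-C7. The methoxy group sits on C2, the ring oxygen on C4, the carbonyl carbon on C6, the trifluoromethyl group on C7 and the methyl group on C5.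

What could the structures alone say about the two distances? The forecaster reasoned that the methoxy group and the ring oxygen feed electron density toward C4, but was mistaken about the ring oxygen, whose lone pair feeds C2 and C6 instead. It reasoned that C6, beside the carbonyl, would be the poorer end, but that reason is mistaken, since the carbonyl draws π density from C8 and C4 rather than from C6. The forecaster argued that the trifluoromethyl group on C7 would leave the alkyne electron-poor. From its premises the forecaster expected C4-C7 to be the shorter of the two forming bonds. The forecaster expected only a mild difference, since the two ends of the alkyne differ by just a methyl and a trifluoromethyl group.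

The height of the barrier needed its own argument. The forecaster argued that breaking the delocalization of the pyrone would cost energy. It reasoned that alkynes are less willing partners than alkenes and that the trifluoromethyl group would compensate only in part. The forecaster thought that the methoxy group would help slightly. The forecaster pictured forming bonds still longer than their final values and a ring bending toward the product. From that picture the transition state was expected to be central.

Is there a single saddle point to talk about? The structure has a single imaginary frequency of 423i cm-1, and along the path the bonds change in one stage.

How long is the first new bond there? The optimised saddle point has C6-C5 at 2.41 Å at the transition state. The forecast of 2.35 Å for C6-C5 came out 0.06 Å too short, which counts as a hit.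

And the other bond? The same structure has C4-C7 at 2.10 Å. The forecast of 2.20 Å for C4-C7 came out 0.10 Å too long, which counts as a hit.

A distance needs a yardstick, and the path ends with C6-C5 at 1.54 Å at the product end of the path and C4-C7 at 1.52 Å.

How much bond exists at the saddle point? By bond order is meant the Wiberg bond order in the IAO basis, by charge the IAO charge, at B3LYP-D3(BJ)/def2-SVP. The calculation assigns a C6-C5 bond order of 0.25 at the transition state and a C4-C7 bond order of 0.39. What of the bonds already present? Around the ring come a C8-C2 bond order of 1.35, a C6-C8 bond order of 1.47 and a C2-C4 bond order of 1.28. The alkyne carbons share a C5-C7 bond order of 2.34. The two forming bonds have made 32% of their change in bond order on average. The blind forecast that the transition state would be central does not hold: the saddle point is early.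

That leaves the energies, and they need a convention. Unless something else is named, an energy here is an electronic energy at ωB97M-V/def2-TZVP on geometries from B3LYP-D3(BJ)/def2-SVP in the gas phase, and a barrier is counted from the separated molecules. The step as a whole has a reaction energy of -48.4 kcal/mol in electronic energy between the separate, relaxed molecules of the two sides at ωB97M-V/def2-TZVP//B3LYP-D3(BJ)/def2-SVP in the gas phase. How high is the climb, and how much does it depend on the method? Keeping the structures of the saddle point and of the minima on both sides as B3LYP-D3(BJ)/def2-SVP gave them, the barrier in electronic energy above the separated molecules in the gas phase is 13.3 kcal/mol at B3LYP-D3(BJ)/def2-SVP, 18.0 kcal/mol at B3LYP-D3(BJ)/def2-TZVP, 16.9 kcal/mol at M06-2X/6-311+G(d,p), 15.6 kcal/mol at M06-2X/6-31G(d) and 18.7 kcal/mol at ωB97M-V/def2-TZVP. The blind forecast of 24.0 kcal/mol for the barrier in electronic energy above the separated molecules at ωB97M-V/def2-TZVP//B3LYP-D3(BJ)/def2-SVP in the gas phase came out 5.3 kcal/mol too high.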